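`C[C@@H:4]1[N:2]=[N:7][CH2:6][CH:5]=[C:9]1C(F)(F)F`

Start with what sits on the ring. The starting material is a ring of six atoms, four carbons and two nitrogens, with the two nitrogens joined to each other by a double bond. C4 carries a methyl group and a hydrogen and is bonded to N2. Its neighbour C9 carries the trifluoromethyl group and is joined to C5 by the ring's carbon-carbon double bond. C6 is a plain methylene, bonded to C5 on one side and to N7 on the other. C4 is the one stereocentre, and the two starting structures, `C[C@@H:4]1[N:2]=[N:7][CH2:6][CH:5]=[C:9]1C(F)(F)F` and `C[C@H]1N=NCC=C1C(F)(F)F`, are mirror images of each other. The hand drawn is arbitrary, and either enantiomer can take either of the two paths that follow.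

Both paths lose dinitrogen. C4-N2 and C6-N7 break, and N7-N2 rises to a triple bond. C4-C9 rises to a double bond, C5-C6 rises to a double bond, and C9-C5 drops to a single bond. The four carbons C4, C9, C5 and C6 end up as a diene with the methyl group at one end and the trifluoromethyl group on an inner carbon. These bond changes are the same on both paths, and the fork lies in the product alkene. The Z-alkene path is `C[C@@H:4]1[N:2]=[N:7][CH2:6][CH:5]=[C:9]1C(F)(F)F>>C/[CH:4]=[C:9](\C(F)(F)F)[CH:5]=[CH2:6].[N:2]#[N:7]`, with the methyl group on the same side of the C4-C9 double bond as the trifluoromethyl group. The E-alkene path is `C[C@H:4]1[N:2]=[N:7][CH2:6][CH:5]=[C:9]1C(F)(F)F>>C/[CH:4]=[C:9](/C(F)(F)F)[CH:5]=[CH2:6].[N:2]#[N:7]`, with those two groups on opposite sides.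

The forecaster reasoned that a methyl group ending on the same side as the trifluoromethyl group would be pushed into it as the ring opened. It reasoned that a methyl group turned toward the small hydrogens on C5 and C6 would pay a milder price. The forecaster judged that the cost of a pseudo-axial methyl group would weigh less than that push. The forecaster expected that the E-alkene path would have the lower barrier, and it guessed a size for the gap.

Barriers are counted from the reactant at its lowest located minimum; unless something else is named they are given in electronic energy, in the gas phase, at ωB97M-V/def2-TZVP//B3LYP-D3(BJ)/def2-SVP. The blind forecast that the E-alkene path would have the lower barrier does not hold: the barrier in electronic energy above the reactant at its lowest located minimum at ωB97M-V/def2-TZVP//B3LYP-D3(BJ)/def2-SVP in the gas phase on the Z-alkene path, 11.5 kcal/mol, is lower than that on the E-alkene path, 15.9 kcal/mol. On the size of the gap, the blind forecast of 1.5 kcal/mol for the gap by which the E-alkene path would lie below the other, both barriers taken in electronic energy above the reactant at its lowest located minimum at ωB97M-V/def2-TZVP//B3LYP-D3(BJ)/def2-SVP in the gas phase, came out 5.9 kcal/mol too large. Set side by side, the barrier in electronic energy above the reactant at its lowest located minimum at ωB97M-V/def2-TZVP//B3LYP-D3(BJ)/def2-SVP in the gas phase of the Z-alkene path lies 4.4 kcal/mol below that of the E-alkene path. The Z-alkene path is favoured over the E-alkene path, of the paths computed. Beside these stands a second pair of barriers, and the barrier in electronic energy above the reactant at its lowest located minimum at B3LYP-D3(BJ)/def2-SVP in the gas phase on the E-alkene path, 12.5 kcal/mol, is higher than that on the Z-alkene path, 8.7 kcal/mol. On the product side, with the diene and dinitrogen apart, the reaction energy in electronic energy between the separate, relaxed molecules of the two sides at ωB97M-V/def2-TZVP//B3LYP-D3(BJ)/def2-SVP in the gas phase on the Z-alkene path, -33.2 kcal/mol, is higher than that on the E-alkene path, -35.4 kcal/mol.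

What do the two transition states look like? For the bonds that break, charges are IAO charges and bond orders are Wiberg bond orders in the IAO basis, at B3LYP-D3(BJ)/def2-SVP. Start with the Z-alkene path, where the structure has C4-N2 at 1.83 Å and C6-N7 at 1.83 Å at the Z-alkene transition state. At the Z-alkene transition state, C6-N7 and C4-N2 are about equally far along, and the Z-alkene transition state is early. On the E-alkene path, C6-N7 at the E-alkene transition state, 1.93 Å, is longer than C4-N2, 1.80 Å. The E-alkene transition state is central.

At the atoms that part company, the two paths are about the same in the charge on C4, the charge on C6, the charge on N7 and the charge on N2, all at the transition state. Taking one bond across the pair, C6-N7 at the E-alkene transition state, 1.93 Å, is longer than that bond at the Z-alkene transition state, 1.83 Å.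

And the C6-N7 distance at the transition state, does it go along with the barrier?

In this pair the lower barrier in electronic energy above the reactant at its lowest located minimum at ωB97M-V/def2-TZVP//B3LYP-D3(BJ)/def2-SVP in the gas phase goes with the shorter C6-N7 distance at the transition state.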